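Let us begin with what the forecaster could see, and what not. It could see the reactant `C[C:5](C)=[C:2](N)[CH:4]=[C:8](N)N` and the product `C[C:5]1(C)[C:2](N)=[CH:4][C:8]1(N)N`. It was told which bonds change, and it knew the level and the medium. It saw no number from the calculation.

You can read the same drawings yourself. The reactant is an open chain of four labelled carbons, C5, C2, C4 and C8. C5 bears two methyl groups, C8 bears two amino groups, and C2 bears one amino group. In the product C8-C5 forms, so a ring of four atoms closes. C2-C5 drops to a single bond, C2-C4 rises to a double bond, and C8-C4 drops to a single bond.

What did the forecaster make of this? The forecaster reasoned that four electrons take part and that the two termini would have to turn in the same sense. It reasoned that the product gives up two conjugated double bonds for one double bond inside a small ring. The reaction was expected to be strongly uphill, so the transition state should look like the product, with the new bond well developed and only somewhat beyond its final length. The forecaster thought that the methyl groups and the amino groups would be pressed against each other as the termini approach. It thought that donation from the amino groups into the diene would be lost when C8 becomes tetrahedral. The forecaster argued that the amino groups might give some of this back at the twisted transition state. On balance the barrier was expected to lie somewhat above that of an unsubstituted diene.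

Now to the calculation, geometry first. How close are the two termini at the saddle point? The calculation gives a C8-C5 distance of 2.24 Å at the transition state. A word on terms before the bond orders: by bond order is meant the Wiberg bond order in the IAO basis, by charge the IAO charge, at B3LYP-D3(BJ)/def2-SVP on the data set's geometries. For the new bond the calculation gives a C8-C5 bond order of 0.40 at the transition state, and C8-C5 stands at 45% of its change in bond order. Around the ring it gives a C2-C5 bond order of 1.21, a C2-C4 bond order of 1.50 and a C8-C4 bond order of 1.16. The two termini appear as C5 with a charge of -0.11 e and C8 with a charge of 0.26 e.

How high is the climb? One convention comes before the answer: unless something else is named, an energy here is an electronic energy at B3LYP-D3/TZVP in the gas phase, and a barrier is counted from the reactant as the data set optimised it on its own. The RGD1 data set reports no path followed from this saddle point at a DFT level; it assigned the saddle point to this reaction with a trained classifier; the energies, at B3LYP-D3/TZVP, are the set's own, and the bond orders and charges are ours, at B3LYP-D3(BJ)/def2-SVP on the set's geometries. The calculation gives a 41.1 kcal/mol barrier in electronic energy at B3LYP-D3/TZVP in the gas phase (above the reactant as the data set optimised it on its own). For the balance of the two sides it gives a 21.3 kcal/mol reaction energy in electronic energy at B3LYP-D3/TZVP in the gas phase (between the molecules of the two sides, each as the data set optimised it on its own). For the way back it gives a reverse barrier in electronic energy at B3LYP-D3/TZVP in the gas phase (above the product as the data set optimised it on its own) that comes to 19.8 kcal/mol.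

Now take the items one at a time. On the barrier: the blind forecast of 42.0 kcal/mol for the barrier in electronic energy at B3LYP-D3/TZVP in the gas phase (above the reactant as the data set optimised it on its own) lies 0.9 kcal/mol over the calculated value and counts as a hit. On the length of the new bond: the blind forecast of 2.15 Å for C8-C5 at the transition state is 0.09 Å shorter than the calculated value and counts as a hit. On the position of the saddle point: the blind forecast that the transition state would be late does not hold: the saddle point is central.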